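Let me start with what is drawn. The reactant `CC(C)C[C@H]1C=CC1` is a four-membered ring with one double bond. I put the labels on: `CC(C)C[C@H:9]1[CH:6]=[CH:3][CH2:5]1`. The ring carbons are C9, C6, C3 and C5. C9 carries the one substituent on the ring, an isobutyl group, and one hydrogen. It is also a stereocentre. C5 is a plain methylene. C6 and C3 are the two alkene carbons, each with one hydrogen. C9 is bonded to C6 and to C5. C5 is also bonded to C3. The isobutyl group starts with its own methylene on C9, then comes a carbon with two methyl groups. Nothing in that group stands among the bonds that change.

Now the whole change: `CC(C)C[C@H:9]1[CH:6]=[CH:3][CH2:5]1>>CC(C)C/[CH:9]=[CH:6]/[CH:3]=[CH2:5]`. I read it bond by bond. C9-C5 breaks, and the ring is gone. C9-C6 rises to a double bond. C3-C5 rises to a double bond. C6-C3 drops to a single bond. One bond breaks, and no new connection forms between atoms that were apart. No hydrogen moves either. What is left is an open chain of four carbons, C5, C3, C6 and C9, with two double bonds. C5 is now a methylene end. C9 is now an alkene carbon with one hydrogen, and it is no longer a stereocentre.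

Here is the fork. Both paths change the very same four bonds. They differ at the C9-C6 double bond, E on one path and Z on the other. The E-alkene path gives `C=C/C=C/CC(C)C`. The Z-alkene path gives `C=C/C=C\CC(C)C`. One reactant, one set of bonds, two names.

I have three questions. Where does each saddle point stand between reactant and diene? How high is each barrier? Which path has the lower barrier, and by how much? I take them in turn.

Progress along a path needs its terms fixed, and so do charges. Here, by bond order is meant the Wiberg bond order in the IAO basis, by charge the IAO charge, at B3LYP-D3(BJ)/def2-SVP. Where, then, do the saddle points stand? The transition state is central in both paths.

Now the heights. Energies are given in electronic energy at ωB97M-V/def2-TZVP//B3LYP-D3(BJ)/def2-SVP in the gas phase, unless something else is named, and a barrier is counted from the reactant at its lowest located minimum. I write each barrier down beside its path. Across the fork, from the E-alkene path to the Z-alkene path the barrier in electronic energy above the reactant at its lowest located minimum at ωB97M-V/def2-TZVP//B3LYP-D3(BJ)/def2-SVP in the gas phase goes up by 5.8 kcal/mol, from 34.9 kcal/mol to 40.7 kcal/mol. I set the two paths side by side and commit. The E-alkene path is favoured over the Z-alkene path, of the paths computed.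

What sets the two transition states apart? C9-C5 is the bond that breaks, and I look at its two atoms. What charge do they carry at the saddle point on each path? The two paths are about the same in the charge on C9 and the charge on C5, all at the transition state.

Now the products. Each path ends at its own diene, and I hold each one against the reactant. The reaction energy in electronic energy between the separate, relaxed molecules of the two sides at ωB97M-V/def2-TZVP//B3LYP-D3(BJ)/def2-SVP in the gas phase on the Z-alkene path, -9.7 kcal/mol, is higher than that on the E-alkene path, -10.9 kcal/mol.

One more check remains. How do the two barriers look at the level that gave the geometries? The barrier in electronic energy above the reactant at its lowest located minimum at B3LYP-D3(BJ)/def2-SVP in the gas phase on the E-alkene path, 32.6 kcal/mol, is lower than that on the Z-alkene path, 37.9 kcal/mol.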